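Which way round do these two molecules join, and how high is the barrier each way?

Let us start with the drawings and read them slowly. One partner is `C[C:6]#[N+:5][CH2-:9]`. Its chain runs from a methyl group through C6 to N5 and on to C9. C6 carries the methyl group and is tied to N5 by a triple bond, with the formal positive charge on N5. C9 carries two hydrogens and the formal negative charge. The other partner is `CO[C:2]#[CH:7]`. Its triple bond joins C2 and C7. C2 carries a methoxy group through its oxygen, and C7 carries a single hydrogen. So each partner offers two reacting carbons, one bearing a methyl or methoxy group and one bearing hydrogens.

Two carbon-carbon bonds have to form, and they can be paired in two ways. One pairing is `C[C:6]#[N+:5][CH2-:9].CO[C:2]#[CH:7]>>CO[C:2]1=[CH:7][CH2:9][N:5]=[C:6]1C`. In it the new bonds are C6-C2 and C9-C7. The methyl-bearing C6 meets the methoxy-bearing C2 in this pairing, and it goes by the name substituted carbon at substituted carbon path. Its product is `CO[C:2]1=[CH:7][CH2:9][N:5]=[C:6]1C`. The other pairing has the new bonds C6-C7 and C9-C2, and it goes by the name substituted carbon at unsubstituted carbon path. Its product is `COC1=CC(C)=NC1`. Both products hold a five-membered ring.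

What would one expect from the structures alone? The forecaster reasoned that C9 would be the nucleophilic end of the dipole and that C6 would be the electrophilic end, but was probably mistaken, as the nucleophilic end of a simple nitrile ylide is usually the nitrile carbon, here C6. It reasoned that the methoxy oxygen would feed the triple bond, with the occupied orbital concentrated on C7. It thought that C2 would be the best place for developing positive charge. The forecaster expected that C6 would seek C7 and that C9 would seek C2. The forecaster argued that the other pairing would have the wrong polarity, on its own reading of the dipole, and would press the methyl group on C6 against the methoxy group on C2. The forecaster expected that the substituted carbon at unsubstituted carbon path would have the lower barrier. It guessed a figure for the gap as well.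

The level is ωB97M-V/def2-TZVP//B3LYP-D3(BJ)/def2-SVP in the gas phase, the energies are given in electronic energy and a barrier is counted from the separated molecules, unless something else is named. The blind forecast that the substituted carbon at unsubstituted carbon path would have the lower barrier does not hold: the barrier in electronic energy above the separated molecules at ωB97M-V/def2-TZVP//B3LYP-D3(BJ)/def2-SVP in the gas phase on the substituted carbon at unsubstituted carbon path, 7.9 kcal/mol, is higher than that on the substituted carbon at substituted carbon path, 6.7 kcal/mol. As to the gap, the blind forecast of 4.0 kcal/mol for the gap by which the substituted carbon at unsubstituted carbon path would lie below the other, both barriers taken in electronic energy above the separated molecules at ωB97M-V/def2-TZVP//B3LYP-D3(BJ)/def2-SVP in the gas phase, came out 5.2 kcal/mol too large.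

Now follow each path to its saddle point and look at the two new bonds there. C6-C2 at the transition state of the substituted carbon at substituted carbon path, 2.30 Å, is shorter than C9-C7, 2.84 Å. The other pairing has its own pair of distances. C9-C2 at the transition state of the substituted carbon at unsubstituted carbon path, 2.40 Å, is shorter than C6-C7, 2.61 Å.

Now set the two paths side by side. The substituted carbon at substituted carbon path is favoured over the substituted carbon at unsubstituted carbon path, of the paths computed. Counted as a gap, the barrier in electronic energy above the separated molecules at ωB97M-V/def2-TZVP//B3LYP-D3(BJ)/def2-SVP in the gas phase of the substituted carbon at unsubstituted carbon path lies 1.2 kcal/mol above that of the substituted carbon at substituted carbon path.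

Next comes the character of the two transition states. By bond order is meant the Wiberg bond order in the IAO basis, at B3LYP-D3(BJ)/def2-SVP. With that meaning in hand, the two paths are about the same in the mean share of their change in bond order that the two forming bonds have made and the synchronicity, all at the transition state. The transition state is early in both paths. For the C6-C7 pairing, C9-C2 and C6-C7 are about equally far along at the transition state of the substituted carbon at unsubstituted carbon path.

Now the two products. The reaction energy in electronic energy between the separate, relaxed molecules of the two sides at ωB97M-V/def2-TZVP//B3LYP-D3(BJ)/def2-SVP in the gas phase on the substituted carbon at substituted carbon path, -107.3 kcal/mol, is higher than that on the substituted carbon at unsubstituted carbon path, -108.8 kcal/mol.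

There is one further pair of barriers to set beside these. The barrier in electronic energy above the separated molecules at B3LYP-D3(BJ)/def2-SVP in the gas phase on the substituted carbon at substituted carbon path, 4.4 kcal/mol, is lower than that on the substituted carbon at unsubstituted carbon path, 5.9 kcal/mol.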